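`N#CC[N:5]=[N+:9]=[N-:8].COC(=O)OC[C:4]#[CH:6]`

The step has two bonds to make, N5-C4 and N8-C6, and none to break outright: every atom keeps the neighbours it has in the two starting molecules. The reaction as drawn is `N#CC[N:5]=[N+:9]=[N-:8].COC(=O)OC[C:4]#[CH:6]>>COC(=O)OC[c:4]1[n:5](CC#N)[n:9][n:8][cH:6]1`. As drawn, from left to right, this step is a 1,3-dipolar cycloaddition of an azide to an alkyne.

The azide `N#CC[N:5]=[N+:9]=[N-:8]` offers a chain of three nitrogens. N5 carries a methylene group that bears the cyano group, N9 in the middle has a formal positive charge, and N8 at the end of the chain has a formal negative charge. The alkyne `[CH:6]#[C:4]COC(=O)OC` has its triple bond between C4 and C6. C4 carries a methylene group joined through oxygen to the methyl carbonate group, and C6 carries a hydrogen. The product is drawn with a five-membered ring. Reading round that ring gives C4, N5, N9, N8 and C6, with C6 bonded back to C4. N5 and C4 are neighbours, so the cyanomethyl group and the group on C4 stand on adjacent ring atoms, and the hydrogen on C6 stays on the carbon next to N8. C4-C6 is drawn as a triple bond in the alkyne and as a ring bond in the product. The cyano group and the methyl carbonate group are drawn alike on both sides.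

Throughout, the setting, unless another is named: electronic energy, B3LYP-D3(BJ)/def2-SVP, the gas phase, with a barrier measured from the complex of the two partners. The bond orders are of Wiberg's kind, in the IAO basis. The atom pairs to look at are N5 with C4 and N8 with C6. In the calculation, once 3% of the stretch of the path in which the bonds change lies behind, the electronic energy at B3LYP-D3(BJ)/def2-SVP in the gas phase has come to 11.2 kcal/mol above the complex of the two partners; N5-C4 measures 2.50 Å (bond order 0.07), N8-C6 measures 2.43 Å (0.09).

Where does the transition state lie? The transition state is reached at 30% of the stretch of the path in which the bonds change. How far have the bond changes come there? Judged by how far the bond changes have come at the transition state, 22% on average (under 40% early, over 60% late), the transition state is early; the per cent of the stretch says where it lies on the way, which is another measure. The path runs in one stage.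

How high is the climb? The computed profile has a barrier that comes to 17.3 kcal/mol above the complex of the two partners, in electronic energy at B3LYP-D3(BJ)/def2-SVP in the gas phase. Beside it stands a barrier that comes to 22.6 kcal/mol above the complex of the two partners, in electronic energy at ωB97M-V/def2-TZVP//B3LYP-D3(BJ)/def2-SVP in the gas phase.

The atoms to look at once more are N5, C4, N8 and C6, now at the transition state. In the optimised path, once 30% of the stretch of the path in which the bonds change lies behind, the electronic energy at B3LYP-D3(BJ)/def2-SVP in the gas phase has come to 17.3 kcal/mol above the complex of the two partners; N5-C4 measures 2.28 Å (bond order 0.24), N8-C6 measures 2.08 Å (0.34). The point at 30% of that stretch is not the path's end: its energy stands 86.9 kcal/mol above the minimum at the product end of the path. The step as a whole carries a reaction energy that comes to -69.6 kcal/mol between the minima at the two ends of the path, in electronic energy at B3LYP-D3(BJ)/def2-SVP in the gas phase.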